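`C=C/[CH:3]=[CH:2]\[CH:5]=[CH:9]/[CH2:7]c1ccc(F)cc1>>C=C[CH2:3]/[CH:2]=[CH:5]\[CH:9]=[CH:7]\c1ccc(F)cc1`

`C=C/[CH:3]=[CH:2]\[CH:5]=[CH:9]/[CH2:7]c1ccco1>>C=C[CH2:3]/[CH:2]=[CH:5]\[CH:9]=[CH:7]\c1ccco1`

One class holds both reactions shown: taken from left to right as drawn, either one is a [1,5]-sigmatropic hydrogen shift.

Both reactions share one open chain: a vinyl group on C3, then C2, C5, C9 and C7 in a row, with H7 as the named hydrogen. On the left-hand side of the 4-fluorophenyl member, C3 is double-bonded to C2 and C5 to C9, while C7 is a methylene carbon carrying H7, a second hydrogen and the 4-fluorophenyl group. The left-hand side of the 2-furyl member is drawn in the same way, with the 2-furyl group on C7. On the right-hand side of each member, C3 is the methylene carbon and carries the former H7, C2 is double-bonded to C5 and C9 to C7, and C7 keeps one hydrogen. H7-C3 is the new bond, and H7-C7 is lost. C7-C9 rises to a double bond, and C5-C2 rises to a double bond. C9-C5 drops to a single bond, and C2-C3 drops to a single bond. The one changed group is the ring on C7: a 4-fluorophenyl group in one member, a 2-furyl group in the other. On both sides it sits directly on C7, an atom whose bonds change, four bonds along the chain from C3.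

Either member's reaction energy is a difference between the reactant and the product, each at its lowest located minimum: right-hand side less left-hand side; two reaction energies within 1.0 kcal/mol of each other are too close to call; otherwise the more negative one is named as the lower; in the solvent model no structure is relaxed again: reactants and products stand as optimised in the gas phase; what is compared throughout is the electronic reaction energy at B3LYP-D3(BJ)/def2-SVP.

The 4-fluorophenyl member's reaction energy in the gas phase amounts to 0.8 kcal/mol, the 2-furyl member's to -1.7 kcal/mol: a difference of 2.5 kcal/mol, and the 2-furyl member lies lower.

In a conductor-like polarizable continuum model of toluene the 4-fluorophenyl member shows a reaction energy of 0.8 kcal/mol, the 2-furyl member one of -1.6 kcal/mol: a difference of 2.4 kcal/mol, and the 2-furyl member lies lower.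

Run the 2-furyl member's reaction forwards and the 4-fluorophenyl member's backwards, on paper: the energy of that exchange is the 2-furyl member's reaction energy less the 4-fluorophenyl member's.

The shifts from the gas phase to the conductor-like model of toluene are 0.0 kcal/mol (the 4-fluorophenyl member) and +0.1 kcal/mol (the 2-furyl member); that takes the difference from -2.5 kcal/mol to -2.4 kcal/mol: a change of 0.1 kcal/mol.

In this class, where 146 pairs of 105 reactions are counted, 0.2 kcal/mol is the median size of a difference's change, 0.2 kcal/mol that of a reaction energy's shift; in eight pairs out of ten the change is 0.4 kcal/mol or less; of 81 pairs with a lower member in the gas phase, that member is still the lower in the conductor-like model of toluene in 71, the other one in none, and the call is too close in 10; this pair was itself counted.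

On a further pair from this class, the difference in the conductor-like model of toluene can be put equal to the one in the gas phase, a rule that is off by 0.4 kcal/mol or less eight times out of ten; the ranking is kept in 71 of 81 ranked pairs; here the difference is no steadier than a single reaction energy, whose median shift is 0.2 kcal/mol against 0.2 kcal/mol; the 0.4 kcal/mol reflects how the differences scatter, not how accurate the continuum model is.

Held against that rule, this pair's difference changes by 0.1 kcal/mol, within the rule's 0.4 kcal/mol; in the gas phase as in the conductor-like model of toluene, the lower reaction energy belongs to the 2-furyl member.

How often such an estimate holds was counted on some computed cases of the class; for further cases it may hold less often.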